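What strikes someone who sees only `CC(=O)Nc1ccc2nc(NCC[N:9](C)C)ccc2c1.[CH3:8][Cl:2]>>CC(=O)Nc1ccc2nc(NCC[N+:9](C)(C)[CH3:8])ccc2c1.[Cl-:2]`? The forecaster thought of charge: two neutral partners would become a quaternary ammonium ion and a chloride ion. The step drawn here, read from left to right, is a displacement of halide from an alkyl halide by a tertiary amine. The forecaster reasoned that nothing around the pair would solvate the separating charges, and that this should count against the step. It argued that the two methyl groups and the alkyl chain on N9 would make that nitrogen a much better donor than a simple ammonia-type nitrogen. The same groups should also stabilise the positive charge building on N9. The forecaster judged that a bare methyl carbon would offer minimal hindrance to the attack. It thought that the large aminoquinoline part could stabilise the separating charges somewhat. The hydrogen on the secondary amine might lean toward the departing chloride, but the forecaster reasoned that this help would be modest unless the chain curled substantially. The forecaster concluded with a figure for the barrier from these arguments. It pictured a late, charge-separated transition state. The forecaster expected C8-Cl2 to be stretched well beyond its normal length. It reasoned that N9-C8 would be noticeably longer than a finished ammonium bond.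

What has to be known before any number is weighed? Its origin, for one. Trained on ωB97M-V/def2-TZVPD data, the neural network potential OrbMol v2 supplied geometries and energies; only one starting conformer was followed. One convention applies throughout: what follows is free energy (low modes after Grimme, 1 atm) from OrbMol v2 in the gas phase, with each barrier counted from the complex of the two partners, wherever nothing else is named.

How high is the barrier? The calculation gives a 29.3 kcal/mol barrier. The blind forecast of 23.0 kcal/mol for the barrier turned out 6.3 kcal/mol too low.

In the drawn reaction, N9-C8 forms and C8-Cl2 breaks. Two terms need defining here: charges are GFN2-xTB charges and bond orders are Wiberg bond orders from GFN2-xTB, on the potential's geometries.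

Which way has charge moved between the partners? The substrate has given up charge at the transition state, and the chloromethane has taken up charge at the transition state. What geometry do the three reacting atoms adopt? They show an angle N9-C8-Cl2 of 178° at the transition state. How much bonding does each changing bond carry in that structure? The two values are a bond order of 0.41 for N9-C8 at the transition state and a bond order of 0.50 for C8-Cl2.

That leaves the lengths, which a sceptic wants bond by bond. How far has C8-Cl2 stretched? The reactant shows C8-Cl2 measuring 1.79 Å at the reactant end of the path. Set against it stands C8-Cl2 measuring 2.33 Å at the transition state; the forecast of 2.38 Å for C8-Cl2 turned out 0.05 Å too long, which counts as a hit.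

And what of the forming bond? The product shows N9-C8 measuring 1.50 Å at the product end of the path. The saddle point has N9-C8 measuring 1.95 Å at the transition state. The forecast of 2.00 Å for N9-C8 turned out 0.05 Å too long, which counts as a hit.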